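The nitrile oxide `C[C:3]#[N+:9][O-:7]` carries a methyl group on C3, the carbon end of the dipole. Next to C3 stands N9 with the formal positive charge, and beyond it O7 with the formal negative charge and no substituent. The alkene `COC[CH:5]=[CH2:2]` is unsymmetrical: C5 bears the methoxymethyl group, while C2 is a methylene end. The ether oxygen stands on no reacting atom, for a methylene group lies between it and C5.

Each end of the dipole must find a partner among the two alkene carbons, and C3, N9, O7, C2 and C5 then close a five-membered ring. This can happen in two ways, and each way makes one carbon-carbon bond and one carbon-oxygen bond. On the path that puts the substituted carbon at oxygen, `C[C:3]#[N+:9][O-:7].COC[CH:5]=[CH2:2]>>COC[C@H:5]1[O:7][N:9]=[C:3](C)[CH2:2]1`, the new bonds are C3-C2 and O7-C5. Its product is `COC[C@@H]1CC(C)=NO1`, with the methoxymethyl group on the ring carbon joined to oxygen. On the path that puts the substituted carbon at carbon, `C[C:3]#[N+:9][O-:7].COC[CH:5]=[CH2:2]>>COC[C@@H:5]1[C:3](C)=[N:9][O:7][CH2:2]1`, the new bonds are C3-C5 and O7-C2. Its product is `COC[C@H:5]1[CH2:2][O:7][N:9]=[C:3]1C`, in which the carbon with the methoxymethyl group is joined to C3 and so stands beside the ring carbon with the methyl group. In either case C2-C5 drops to a single bond and C3-N9 drops from a triple to a double bond in the same step.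

From the structures alone one could reason toward a preference. The forecaster judged that the methoxymethyl group would leave the double bond behaving like that of an ordinary monosubstituted alkene. The forecaster reasoned that the largest orbital coefficient of the alkene should sit on C2 and that of the dipole on C3. Pairing these two atoms would form C3-C2 and send O7 to C5. The methyl group on C3 should also sit badly against the carbon that carries the methoxymethyl group. The forecaster reasoned that the slender oxygen end would cost little at that carbon. The forecaster expected that the path forming C3-C2 and O7-C5 would have the lower barrier.

What follows is electronic energy at ωB97M-V/def2-TZVP on geometries from B3LYP-D3(BJ)/def2-SVP in the gas phase wherever nothing else is named, with each barrier counted from the separated molecules. On the two barriers, the blind forecast that the substituted carbon at oxygen path would have the lower barrier does not hold: the barrier in electronic energy above the separated molecules at ωB97M-V/def2-TZVP//B3LYP-D3(BJ)/def2-SVP in the gas phase on the substituted carbon at oxygen path, 14.2 kcal/mol, and that on the substituted carbon at carbon path, 13.6 kcal/mol, are about the same.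

What do the two saddle points look like? Bond orders are Wiberg bond orders in the IAO basis, at B3LYP-D3(BJ)/def2-SVP. At each transition state the reacting atoms form a ring of five atoms. Take the path with the substituted carbon at oxygen: there C3-C2 has covered 31% of the way to its product bond order at the transition state of the substituted carbon at oxygen path, and O7-C5 has covered 23% of the way to its product bond order. The two forming bonds have made 27% of their change in bond order on average; this saddle point shows a synchronicity of 0.84 at the transition state of the substituted carbon at oxygen path.

Now the path with the substituted carbon at carbon: here C3-C5 has covered 31% of the way to its product bond order at the transition state of the substituted carbon at carbon path, and O7-C2 has covered 27% of the way to its product bond order. The two forming bonds have made 29% of their change in bond order on average; this saddle point shows a synchronicity of 0.92 at the transition state of the substituted carbon at carbon path.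

Set side by side, the mean share of their change in bond order that the two forming bonds have made at the transition state of the substituted carbon at oxygen path, 27%, and that at the transition state of the substituted carbon at carbon path, 29%, are about the same. For the evenness of the two forming bonds, the synchronicity at the transition state of the substituted carbon at carbon path, 0.92, is larger than that at the transition state of the substituted carbon at oxygen path, 0.84. Where on the way to the products do the two saddle points stand? The transition state is early in both paths.

With both structures described, the barriers come back into view. The barrier in electronic energy above the separated molecules at ωB97M-V/def2-TZVP//B3LYP-D3(BJ)/def2-SVP in the gas phase of the substituted carbon at carbon path and that of the substituted carbon at oxygen path lie 0.6 kcal/mol apart, which counts as about the same. The substituted carbon at carbon path and the substituted carbon at oxygen path lie too close to name a winner. A second look comes from the method that supplied the geometries: the barrier in electronic energy above the separated molecules at B3LYP-D3(BJ)/def2-SVP in the gas phase on the substituted carbon at oxygen path, 9.4 kcal/mol, and that on the substituted carbon at carbon path, 9.1 kcal/mol, are about the same.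

The two products remain to be set side by side. The reaction energy in electronic energy between the separate, relaxed molecules of the two sides at ωB97M-V/def2-TZVP//B3LYP-D3(BJ)/def2-SVP in the gas phase on the substituted carbon at carbon path, -48.9 kcal/mol, is higher than that on the substituted carbon at oxygen path, -51.2 kcal/mol.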